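Take the methoxy reaction as drawn: `Clc1ccc([C:1]([CH:3]=[C:7]=[O:6])=[O:2])cc1.CO[C:10]#[CH:5]>>CO[c:10]1[o:2][c:1](-c2ccc(Cl)cc2)[cH:3][c:7](=[O:6])[cH:5]1`. One partner is `[O:6]=[C:7]=[CH:3][C:1](=[O:2])c1ccc(Cl)cc1`, and it stays the same in both members. The other is the alkyne, `[CH:5]#[C:10]OC` in the methoxy member and `[CH:5]#[C:10]C` in the methyl member. The methoxy or methyl group sits on C10, one of the two alkyne carbons, and C10 gains a bond in this step. The other alkyne carbon, C5, carries a hydrogen. Two bonds form, O2-C10 from the carbonyl oxygen to the substituted carbon and C7-C5 from the ketene carbon to the alkyne end. The product carries a six-membered ring.

The forecaster reasoned that the alkyne would supply the electrons to an electron-poor partner. A methoxy group was expected to push strongly into the triple bond, to make C5 a good attacking end and to let C10 carry positive charge. A methyl group should act the same way but much more weakly. The forecaster concluded that the methoxy member would have the clearly lower barrier, and it guessed a size for the gap.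

Energies are given in electronic energy at ωB97M-V/def2-TZVP//B3LYP-D3(BJ)/def2-SVP in the gas phase, unless something else is named, and a barrier is counted from the separated molecules. On the direction of the effect, the blind forecast that the methoxy member would have the lower barrier holds: the barrier in electronic energy above the separated molecules at ωB97M-V/def2-TZVP//B3LYP-D3(BJ)/def2-SVP in the gas phase for the methyl member, 19.7 kcal/mol, is higher than that for the methoxy member, 9.5 kcal/mol. The blind forecast of 7.0 kcal/mol for the gap by which the methoxy member would lie below the other, both barriers taken in electronic energy above the separated molecules at ωB97M-V/def2-TZVP//B3LYP-D3(BJ)/def2-SVP in the gas phase, came out 3.2 kcal/mol too small. Between the two members, the barrier in electronic energy above the separated molecules at ωB97M-V/def2-TZVP//B3LYP-D3(BJ)/def2-SVP in the gas phase of the methoxy member lies 10.2 kcal/mol below that of the methyl member.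

Now to the transition states, one bond at a time. By bond order is meant the Wiberg bond order in the IAO basis, by charge the IAO charge, at B3LYP-D3(BJ)/def2-SVP. Start at the carbon that bears the group, with O2-C10 closing onto C10. The share of its change in bond order that O2-C10 has made at the transition state of the methyl member, 11%, is larger than that at the transition state of the methoxy member, 2%. Then comes the bond at the unsubstituted alkyne carbon, C7-C5, and here the share of its change in bond order that C7-C5 has made at the transition state of the methoxy member, 27%, is smaller than that at the transition state of the methyl member, 37%. Within each member, the two new bonds can be set against each other. At the transition state of the methoxy member, C7-C5 is further along than O2-C10, and C7-C5 is further along than O2-C10 at the transition state of the methyl member. For the position along the path, the transition state is early in both members.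

The step ends at the ring product, `COc1cc(=O)cc(-c2ccc(Cl)cc2)o1` for the methoxy member and `Cc1cc(=O)cc(-c2ccc(Cl)cc2)o1` for the methyl member. The reaction energy in electronic energy between the separate, relaxed molecules of the two sides at ωB97M-V/def2-TZVP//B3LYP-D3(BJ)/def2-SVP in the gas phase for the methoxy member, -70.6 kcal/mol, is lower than that for the methyl member, -57.3 kcal/mol.

Now the charges on the reacting carbons, beginning with C10, the one that carries the group. The charge on C10 at the transition state of the methoxy member, 0.27 e, is more positive than that at the transition state of the methyl member, 0.16 e. At the ketene carbon, the charge on C7 at the transition state of the methyl member, 0.42 e, and that at the transition state of the methoxy member, 0.44 e, are about the same. That leaves C5, the alkyne end bonding to C7: the charge on C5 at the transition state of the methoxy member, -0.32 e, is more negative than that at the transition state of the methyl member, -0.26 e. Does the charge on C5 at the transition state go along with the barrier here? In this pair the lower barrier in electronic energy above the separated molecules at ωB97M-V/def2-TZVP//B3LYP-D3(BJ)/def2-SVP in the gas phase goes with the more negative charge on C5 at the transition state.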